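`CC=[C:1]=[O:4].C[C:9](Cl)=[C:6]=O`

C1 is the central carbon of a chain of two cumulated double bonds: on one side it carries O4, on the other a carbon that bears one methyl group and one hydrogen. In the second reactant C6 holds the same central position, with an oxygen of its own on one side and C9 on the other. C9 carries a methyl group and a chlorine atom, and no hydrogen. The reaction as drawn is `CC=[C:1]=[O:4].C[C:9](Cl)=[C:6]=O>>C/C=[C:1]1/[O:4][C:6](=O)[C@:9]1(C)Cl`. The step drawn here, read from left to right, is a [2+2] cycloaddition of two ketenes to a 4-alkylidene beta-lactone (the diketene type).

The product as drawn holds a four-membered ring of three carbons and one oxygen. Going round that ring, one meets C1, O4, C6 and C9. Two bonds form, each linking one reactant to the other: C9-C1 and C6-O4. C9-C6 drops to a single bond, and C1-O4 drops to a single bond; both stay in the ring. The two central carbons thus end up with different new neighbours: C1 is joined to a carbon, C6 to an oxygen. Only O4 enters the ring. The oxygen on C6 stays outside it, as the oxygen of a carbonyl group. C1 keeps its double bond to the carbon bearing the methyl group, now outside the ring, and C9 keeps its methyl group and its chlorine atom and is drawn as a stereocentre.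

Where on the path does the transition state lie? How high is it? Do C9-C1 and C6-O4 change together or one after the other, and in how many stages does the path run?

To follow the two new bonds, by bond order is meant the Wiberg bond order in the IAO basis, by charge the IAO charge. The level is B3LYP-D3(BJ)/def2-SVP in the gas phase and the energies are given in electronic energy, unless something else is named; a barrier is counted from the complex of the two partners.

What there is to look at are two gaps between the reactants, one from C9 to C1, the other from C6 to O4. In the calculation, at 3% of the stretch of the path in which the bonds change the electronic energy at B3LYP-D3(BJ)/def2-SVP in the gas phase is 15.0 kcal/mol above the complex of the two partners, with C9-C1 at 2.43 Å (bond order 0.08), C6-O4 at 2.47 Å (0.03).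

The next place to look at is the transition state. The transition state lies at 32% of the stretch of the path in which the bonds change, and judged by how far the bond changes have come, the transition state is early. What do the same two gaps look like at that place? Here the calculation shows that at 32% of the stretch of the path in which the bonds change the electronic energy at B3LYP-D3(BJ)/def2-SVP in the gas phase is 25.1 kcal/mol above the complex of the two partners, with C9-C1 at 1.98 Å (bond order 0.41), C6-O4 at 2.18 Å (0.18). C9-C1 is further along than C6-O4 at the transition state.

How high is the transition state? The climb comes out as a 25.1 kcal/mol barrier in electronic energy above the complex of the two partners at B3LYP-D3(BJ)/def2-SVP in the gas phase. Beside it stands a 26.3 kcal/mol barrier in electronic energy above the complex of the two partners at ωB97M-V/def2-TZVP//B3LYP-D3(BJ)/def2-SVP in the gas phase.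

The question of sequence comes next. As for the two new bonds, along the path C9-C1 changes before C6-O4. C9-C1 is half changed at 36% of the stretch of the path in which the bonds change, and C6-O4 is half changed at 58% of that stretch. As for the stages, the path has a single stage.

The look now goes once more to the same two bonds, at the close of the stretch in which they change. On the computed path, at 98% of the stretch of the path in which the bonds change the electronic energy at B3LYP-D3(BJ)/def2-SVP in the gas phase is 14.9 kcal/mol below the complex of the two partners, with C9-C1 at 1.53 Å (bond order 0.94), C6-O4 at 1.41 Å (0.94). The point at 98% of that stretch is not the path's end: its energy stands 15.1 kcal/mol above the minimum at the product end of the path. The calculation gives a reaction energy in electronic energy between the minima at the two ends of the path at B3LYP-D3(BJ)/def2-SVP in the gas phase that comes to -30.0 kcal/mol.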